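Let us start with what stands on the board. In `CC(C)[C:7]#[N+:5][O-:1]` the carbon C7 carries an isopropyl group on one side and is tied to N5 on the other, and N5 carries O1 with its formal negative charge. In `C[C:2](C)=[CH2:3]` the atom C2 bears two methyl groups, while C3 is a bare methylene end. The product `CC(C)[C:7]1=[N:5][O:1][C:2](C)(C)[CH2:3]1` is a five-membered ring. To get there C7-C3 forms and O1-C2 forms, and the two methyl groups end up on the ring carbon next to oxygen.

What would we say with no computer at hand? The forecaster reasoned that the climb should come mainly from bending the linear three-atom unit and pyramidalising the alkene carbons. It thought the isopropyl group and the two methyl groups would push the barrier up slightly against an unsubstituted alkene. For the reaction energy the forecaster argued that two sigma bonds would replace two pi bonds, and it expected a clearly exothermic ring closure.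

Now we need a convention, and here it is: barriers are counted from the separated molecules; unless something else is named they are given in electronic energy, in the gas phase, at ωB97M-V/def2-TZVP//B3LYP-D3(BJ)/def2-SVP. For this saddle point we then write down a barrier of 13.2 kcal/mol in electronic energy above the separated molecules at ωB97M-V/def2-TZVP//B3LYP-D3(BJ)/def2-SVP in the gas phase. On the height of the climb, the blind forecast of 14.0 kcal/mol for the barrier in electronic energy above the separated molecules at ωB97M-V/def2-TZVP//B3LYP-D3(BJ)/def2-SVP in the gas phase came out 0.8 kcal/mol too high, which counts as a hit. The blind forecast of -45.0 kcal/mol for the reaction energy in electronic energy between the separate, relaxed molecules of the two sides at ωB97M-V/def2-TZVP//B3LYP-D3(BJ)/def2-SVP in the gas phase came out 6.1 kcal/mol too high.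

The same saddle point can be quoted in other kinds of energy, and we walk through them one by one. With the vibrational ground level included, going from electronic energy to electronic energy with zero-point energy at B3LYP-D3(BJ)/def2-SVP in the gas phase moves the barrier, counted from the separated molecules, by 0.7 kcal/mol, which counts as about the same. The enthalpy of activation is the difference in heat content between the saddle point and the starting molecules, thermal terms included. For that step, going from electronic energy to enthalpy at B3LYP-D3(BJ)/def2-SVP in the gas phase moves the barrier, counted from the separated molecules, by 0.3 kcal/mol, which counts as about the same. Next comes the free energy, where going from electronic energy to free energy (harmonic, 1 atm) at B3LYP-D3(BJ)/def2-SVP in the gas phase raises the barrier, counted from the separated molecules, by 12.4 kcal/mol. Treating the low modes after Grimme, the calculation has a barrier of 26.3 kcal/mol in free energy (low modes after Grimme, 1 atm) above the separated molecules at ωB97M-V/def2-TZVP//B3LYP-D3(BJ)/def2-SVP in the gas phase. What remains is the standard state, and with it we arrive at a barrier of 24.4 kcal/mol in free energy (low modes after Grimme, 1 M) above the separated molecules at ωB97M-V/def2-TZVP//B3LYP-D3(BJ)/def2-SVP in the gas phase.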